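Bonds to make and break in `C[SiH:2](C)[CH2:7][CH:3]=[O:8]>>C[SiH:2](C)[O:8][CH:3]=[CH2:7]`: Si2-O8 forms, Si2-C7 breaks. The step drawn here, read from left to right, is a 1,3-shift of a silyl group from carbon to oxygen.

Left side: an aldehyde, with C3 as the carbonyl carbon, double-bonded to O8 and carrying one hydrogen. Its other neighbour is C7, a methylene carbon that holds the silicon. Si2 carries two methyl groups and one hydrogen, which makes it a dimethylsilyl group on the carbon next to the carbonyl. Right side: a silyl enol ether, with O8 bridging Si2 and C3. C3-O8 drops to a single bond, and C7-C3 rises to a double bond. C7 ends up as a terminal methylene end with two hydrogens, and C3 as a vinyl carbon with one hydrogen. O8 has two neighbours on the right, Si2 and C3, and one on the left, C3. Both molecules are open chains, neutral as drawn.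

The comparison is of electronic energies in the gas phase; one set of geometries, optimised at B3LYP-D3(BJ)/def2-SVP, serves both levels; by reaction energy is meant the difference between the reactant and the product, each at its lowest located minimum. The reaction energy of this step is -14.4 kcal/mol at M06-2X/def2-TZVP, -11.5 kcal/mol at ωB97M-V/def2-TZVP; that is a shift of +2.9 kcal/mol. Over 203 counted steps of this class, the median shift is +2.9 kcal/mol, with eight of ten between +2.5 kcal/mol and +3.4 kcal/mol; this step, one of those counted, lies inside that span. On a further step of the class, the reaction energy at ωB97M-V/def2-TZVP is estimated as the one at M06-2X/def2-TZVP plus 2.9 kcal/mol, with a margin of 0.5 kcal/mol, that span's farthest reach from its median; it is the shift's spread that the margin measures: how near either level comes to the true value is another matter. On this step -14.4 kcal/mol plus 2.9 kcal/mol gives -11.5 kcal/mol, which is the value computed at ωB97M-V/def2-TZVP to the tenth.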